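What sits at the reacting atoms in `CCC[C:9](=[O:5])[N:6](C)[SiH3:1]>>CCC/[C:9]([O:5][SiH3:1])=[N:6]\C`? On the left stands an amide: N6 bears a methyl group and a silyl group, Si1 with its three hydrogens, and it is joined to C9, which bears a propyl chain and a double bond to O5. On the right stands a silyl imidate: C9 bears the propyl chain, a single bond to O5, which carries Si1, and a double bond to N6, which carries the methyl group.

As drawn, from left to right, this step is a 1,3-shift of a silyl group from nitrogen to oxygen.

Which bonds are new and which are gone? Si1-O5 is the new bond on the product side, and Si1-N6 is lost. N6-C9 rises to a double bond, and C9-O5 drops to a single bond.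

How many neighbours does each heteroatom have on the two sides? N6 has three on the left and two on the right. O5 has one on the left and two on the right.

Both levels are run on one set of geometries, from B3LYP-D3(BJ)/def2-SVP; the energies are electronic, in the gas phase; a reaction energy is the difference between the reactant and the product, each at its lowest located minimum.

At B3LYP-D3(BJ)/def2-SVP this step's reaction energy is 5.9 kcal/mol; at B3LYP-D3(BJ)/def2-TZVP it is 3.8 kcal/mol; the shift is -2.1 kcal/mol.

Within the class, over 198 counted steps, the same change of level shifts the reaction energy by -1.7 kcal/mol in the median, by -2.3 kcal/mol to -1.5 kcal/mol in eight of ten; this step, one of those counted, lies inside that span.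

For a further step in this class, its reaction energy at B3LYP-D3(BJ)/def2-SVP less 1.7 kcal/mol stands for the one at B3LYP-D3(BJ)/def2-TZVP; 0.6 kcal/mol is the margin (how far that span reaches from its median); the margin tells how well the one level can stand in for the other in this class, not how accurate either is.

Applied to this step, the rule turns 5.9 kcal/mol into 4.2 kcal/mol (less 1.7 kcal/mol), against 3.8 kcal/mol at B3LYP-D3(BJ)/def2-TZVP, 0.4 kcal/mol away, inside the margin.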